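`O=C1CC[N+:6](=[CH2:7])[N-:8]1.Br[C:9]#[CH:5]`

Study notes, one cycloaddition step. Start with the drawing. The five-membered ring of the first partner holds two adjacent nitrogens: N8 carries the negative charge and sits right beside the carbonyl carbon, while N6 carries the positive charge and the exocyclic methylene C7. The second partner is a terminal alkyne with bromine on C9 and a hydrogen on C5. The step as drawn: `O=C1CC[N+:6](=[CH2:7])[N-:8]1.Br[C:9]#[CH:5]>>O=C1CC[N:6]2[CH2:7][CH:5]=[C:9](Br)[N:8]12`.

C7-C5 and N8-C9 are the two new bonds. C7-N6 drops to a single bond, and the triple bond C5-C9 ends as a double bond. The product has two five-membered rings that share the nitrogen-nitrogen bond.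

As drawn, from left to right, this step is a 1,3-dipolar cycloaddition of an azomethine imine to an alkyne.

The forecaster reasoned that the carbonyl would drain charge from N8 and make the dipole less nucleophilic. Bromine on C9 should lower the empty orbital of the alkyne, and that help was expected to roughly cancel the carbonyl's effect. The whole step was expected to be strongly downhill. Two pi bonds should give way to two sigma bonds, and the charge separation of the dipole should vanish. The forecaster thought the new fused bicycle would hand some of that energy back.

Time to fix what "barrier" means here. The setting, unless another is named: electronic energy, ωB97M-V/def2-TZVP//B3LYP-D3(BJ)/def2-SVP, the gas phase, with a barrier measured from the separated molecules. The calculation lands on a barrier that comes to 9.9 kcal/mol in electronic energy above the separated molecules at ωB97M-V/def2-TZVP//B3LYP-D3(BJ)/def2-SVP in the gas phase. On the height of the climb, the blind forecast of 17.0 kcal/mol for the barrier in electronic energy above the separated molecules at ωB97M-V/def2-TZVP//B3LYP-D3(BJ)/def2-SVP in the gas phase was 7.1 kcal/mol too high.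

Now up the ladder of energy kinds. The next rung is a barrier that comes to 10.8 kcal/mol in electronic energy with zero-point energy above the separated molecules at ωB97M-V/def2-TZVP//B3LYP-D3(BJ)/def2-SVP in the gas phase. Going from electronic energy to electronic energy with zero-point energy at B3LYP-D3(BJ)/def2-SVP in the gas phase moves the barrier, counted from the separated molecules, by 0.9 kcal/mol: the two values count as about the same.

The enthalpy of activation is the enthalpy of the saddle point minus that of the starting molecules, with zero-point energy, thermal energy and the pressure-volume term all counted in.

Here that rung is a barrier that comes to 10.2 kcal/mol in enthalpy above the separated molecules at ωB97M-V/def2-TZVP//B3LYP-D3(BJ)/def2-SVP in the gas phase. Going from electronic energy to enthalpy at B3LYP-D3(BJ)/def2-SVP in the gas phase moves the barrier, counted from the separated molecules, by 0.3 kcal/mol: the two values count as about the same.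

Free energy brings a barrier that comes to 22.3 kcal/mol in free energy (harmonic, 1 atm) above the separated molecules at ωB97M-V/def2-TZVP//B3LYP-D3(BJ)/def2-SVP in the gas phase. Going from electronic energy to free energy (harmonic, 1 atm) at B3LYP-D3(BJ)/def2-SVP in the gas phase raises the barrier, counted from the separated molecules, by 12.4 kcal/mol. Grimme's treatment of the low modes gives a barrier that comes to 22.4 kcal/mol in free energy (low modes after Grimme, 1 atm) above the separated molecules at ωB97M-V/def2-TZVP//B3LYP-D3(BJ)/def2-SVP in the gas phase.

Then the standard state changes. The harmonic treatment now gives a barrier that comes to 20.5 kcal/mol in free energy (harmonic, 1 M) above the separated molecules at ωB97M-V/def2-TZVP//B3LYP-D3(BJ)/def2-SVP in the gas phase. Going from electronic energy to free energy (harmonic, 1 M) at B3LYP-D3(BJ)/def2-SVP in the gas phase raises the barrier, counted from the separated molecules, by 10.6 kcal/mol. Grimme's low modes on that footing give a barrier that comes to 20.5 kcal/mol in free energy (low modes after Grimme, 1 M) above the separated molecules at ωB97M-V/def2-TZVP//B3LYP-D3(BJ)/def2-SVP in the gas phase.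

Last, where the step leads. The path ends with a -56.3 kcal/mol reaction energy in electronic energy between the minima at the two ends of the path at ωB97M-V/def2-TZVP//B3LYP-D3(BJ)/def2-SVP in the gas phase. The geometry method has a -56.8 kcal/mol reaction energy in electronic energy between the minima at the two ends of the path at B3LYP-D3(BJ)/def2-SVP in the gas phase. The separated species show a -60.6 kcal/mol reaction energy in electronic energy between the separate, relaxed molecules of the two sides at ωB97M-V/def2-TZVP//B3LYP-D3(BJ)/def2-SVP in the gas phase. The blind forecast of -50.0 kcal/mol for the reaction energy in electronic energy between the separate, relaxed molecules of the two sides at ωB97M-V/def2-TZVP//B3LYP-D3(BJ)/def2-SVP in the gas phase was 10.6 kcal/mol too high.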